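Read as drawn, each reacting atom carries something different. In the ketene `O=[C:5]=[C:6](Br)Br`, C6 bears two bromine atoms and no hydrogen, while its neighbour C5 bears the oxygen, held by a double bond, and has C6 as its only other partner. In the alkyne `C[C:8]#[CH:2]`, C8 bears a methyl group and C2 a single hydrogen, so the triple bond C8-C2 has a substituted end and a terminal end. The product as drawn is `C[C:8]1=[CH:2][C:6](Br)(Br)[C:5]1=O`. As drawn, from left to right, this step is a [2+2] cycloaddition of a ketene with an alkyne to a cyclobutenone.

The ketene contributes its two adjacent carbons, C5 and C6, and the alkyne contributes C8 and C2. Two bonds form, and each joins a carbon of one molecule to a carbon of the other. C6-C2 is a new bond between the dibrominated carbon and the hydrogen-bearing end of the alkyne. C5-C8 is a new bond between the oxygen-bearing carbon and the methyl-bearing end. The drawing pairs the ends in this one way; the opposite pairing, C6 with C8 and C5 with C2, belongs to a different product and stands outside this step. Two other bonds change their order: C6-C5 drops to a single bond, and C8-C2 drops to a double bond. Neither of these two breaks, and each pair of atoms stays joined. The drawn equation states which atoms are joined at its two ends; the path between those ends is a separate matter. What is new in the product is a four-membered carbon ring closed from C5, C6, C2 and C8, in which C5 is a ring ketone carbon, C6 a ring carbon with both bromine atoms, C8 an alkene carbon with the methyl group and C2 an alkene carbon with the hydrogen.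

Counted from the separated molecules; in this class two molecules meet at the saddle point; all at B3LYP-D3(BJ)/def2-SVP, geometries and harmonic frequencies too, as ideal gases at 298.15 K and 1 atm each. Added here are the changes in zero-point energy and thermal enthalpy and the entropy term, which is minus the temperature times the change in entropy. 16.8 kcal/mol in electronic energy, 28.5 kcal/mol in free energy: a correction of +11.7 kcal/mol. By itself the entropy term is +12.0 kcal/mol: two molecules that moved freely are one unit at the saddle point, and that motion is now vibration. In the 70 reactions counted for this class the median correction is +11.9 kcal/mol, four in five from +10.2 kcal/mol to +13.6 kcal/mol; here it lies inside that range. Among these reactions a correction of +11.9 kcal/mol brought the electronic barrier to the one in free energy, within a margin of 1.7 kcal/mol, in at least four cases in five. For this reaction the sum is 28.7 kcal/mol, the computed barrier 28.5 kcal/mol: a gap of 0.2 kcal/mol, inside the margin.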